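The forecaster could see the structures, the level, the medium and the bonds that change; it could see no number of the calculation.

The step as drawn is `C[Si](C)(C)C/C=[C:8]1/[CH2:9][C:3](=O)[O:1]1>>C[Si](C)(C)CC=[C:8]=[CH2:9].O=[C:3]=[O:1]`. As drawn, from left to right, this step is a loss of carbon dioxide from a 4-alkylidene beta-lactone to an allene.

The reactant has a four-membered lactone ring. C3 is the carbonyl carbon of the ring, bonded to the ring oxygen O1 and to the ring methylene C9. C8 links O1 and C9 and carries a double bond out of the ring to a carbon that bears the trimethylsilylmethyl group. Two bonds break, C9-C3 and O1-C8. C3 and O1 leave as carbon dioxide, in which C3-O1 rises to a double bond. C9-C8 rises to a double bond as well, and C8 ends up as the central carbon of the allene. The silicon group stays on the allene chain.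

The forecaster reasoned that two bonds would have to stretch in one transition state while the new double bonds would be only partly formed. The forecaster thought that poor overlap in that ring would add to the barrier. The forecaster expected O1-C8 to loosen ahead of C9-C3, on the mistaken premise that positive character on C8 could spread to the neighbouring vinyl carbon and draw on the carbon-silicon bond; the orbital that empties on C8 is in fact orthogonal to the alkene's π bond. The forecaster pictured O1-C8 as clearly the longer of the two at the transition state. The forecaster judged that neither bond would be close to broken there and that the allene at C8 would be only partly developed. The forecaster concluded that the transition state would be central and guessed a figure for the barrier from these costs.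

The calculation locates a saddle point with a single imaginary frequency of 744i cm-1, and the path runs in one stage.

Take the carbon-carbon bond of the ring. The lactone enters the step with C9-C3 measuring 1.54 Å at the reactant end of the path. Next comes C9-C3 measuring 1.77 Å at the transition state. The forecast of 1.95 Å for C9-C3 was 0.18 Å too long.

The carbon-oxygen bond of the ring is the other one to look at. The lactone has O1-C8 measuring 1.42 Å at the reactant end of the path, and the step then brings O1-C8 measuring 2.18 Å at the transition state. The forecast of 2.15 Å for O1-C8 was 0.03 Å too short, which counts as a hit.

Bond orders are Wiberg bond orders in the IAO basis and charges are IAO charges, at B3LYP-D3(BJ)/def2-SVP. For the ring bonds that break, the optimised structure shows C9-C3 with a bond order of 0.58 at the transition state and O1-C8 with a bond order of 0.18. Measured against the whole journey, C9-C3 has made 39% of its change in bond order, and O1-C8 has made 81% of its change in bond order. On average the two breaking bonds stand at 60% of their change in bond order. The blind forecast that the transition state would be central does not hold: the transition state is late.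

Comparing the ring bonds, at the transition state, O1-C8 is further along than C9-C3, and the step has a synchronicity of 0.65 at the transition state. The motion of the atoms across the saddle point has its own split: C9-C3 makes up 61% of the stretching of the two breaking bonds in the imaginary mode, and O1-C8 makes up 39% of the stretching of the two breaking bonds in the imaginary mode. Toward the product side, the same structure has C9-C8 with a bond order of 1.29 at the transition state and C3-O1 with a bond order of 1.47.

That leaves the energy. What follows is electronic energy at ωB97M-V/def2-TZVP on geometries from B3LYP-D3(BJ)/def2-SVP in the gas phase wherever nothing else is named, with each barrier counted from the minimum at the reactant end of the path. For the whole step the calculation arrives at a reaction energy in electronic energy between the minima at the two ends of the path at ωB97M-V/def2-TZVP//B3LYP-D3(BJ)/def2-SVP in the gas phase that comes to -0.5 kcal/mol. How high is the climb to the transition state? On the geometries optimised at B3LYP-D3(BJ)/def2-SVP, the saddle point's and those of the minima on both sides, the barrier in electronic energy above the minimum at the reactant end of the path in the gas phase comes to 43.4 kcal/mol at B3LYP-D3(BJ)/def2-SVP, 40.1 kcal/mol at B3LYP-D3(BJ)/def2-TZVP, 46.2 kcal/mol at PBE0-D3(BJ)/def2-TZVP, 50.8 kcal/mol at ωB97X-D/def2-SVP and 47.5 kcal/mol at ωB97M-V/def2-TZVP. The blind forecast of 37.0 kcal/mol for the barrier in electronic energy above the minimum at the reactant end of the path at ωB97M-V/def2-TZVP//B3LYP-D3(BJ)/def2-SVP in the gas phase was 10.5 kcal/mol too low.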